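`C/[N:9]=[N+:5](\C)[N-:6]C1CC1.C1C[CH:4]=[CH:8]O1`

Groups first. N9 carries a methyl group, and N5, the positively charged middle nitrogen, carries another. N6, formally negative, carries a cyclopropyl group. On the alkene, C8 is bonded to the ring oxygen and C4 to a ring methylene.

The reaction as drawn: `C/[N:9]=[N+:5](\C)[N-:6]C1CC1.C1C[CH:4]=[CH:8]O1>>C[N:9]1[N:5](C)[N:6](C2CC2)[C@@H:8]2OCC[C@H:4]12`.

The step drawn here, read from left to right, is a 1,3-dipolar cycloaddition of an azimine to an alkene.

N9-C4 and N6-C8 are the two new bonds, and the reacting atoms form a ring of five. The transition state is exo.

How high should the barrier be? The forecaster reasoned that both partners were electron-rich, so the orbital gap should stay wide. The forecaster argued that the weak nitrogen-nitrogen pi bond and the stored charge separation would keep the dipole reactive. One would expect a barrier above those of the most reactive dipoles.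

And the driving force? Two new nitrogen-carbon sigma bonds should outweigh the lost carbon-carbon and nitrogen-nitrogen pi bonds. Discharging the dipole should add to that drive. The forecaster thought the fused bicycle and the lone pairs on three adjacent nitrogens would temper it.

Convention for these notes: unless something else is named, an energy here is an electronic energy at ωB97M-V/def2-TZVP on geometries from B3LYP-D3(BJ)/def2-SVP in the gas phase, and a barrier is counted from the separated molecules.

Bare electronic energy is the place to start, and for this saddle point the calculation has a barrier in electronic energy above the separated molecules at ωB97M-V/def2-TZVP//B3LYP-D3(BJ)/def2-SVP in the gas phase that comes to 8.5 kcal/mol. The blind forecast of 17.0 kcal/mol for the barrier in electronic energy above the separated molecules at ωB97M-V/def2-TZVP//B3LYP-D3(BJ)/def2-SVP in the gas phase came out 8.5 kcal/mol too high.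

Now through the kinds of energy. Zero-point energy brings a barrier in electronic energy with zero-point energy above the separated molecules at ωB97M-V/def2-TZVP//B3LYP-D3(BJ)/def2-SVP in the gas phase that comes to 10.1 kcal/mol. The enthalpy step lands on a barrier in enthalpy above the separated molecules at ωB97M-V/def2-TZVP//B3LYP-D3(BJ)/def2-SVP in the gas phase that comes to 9.2 kcal/mol. Next in line stands a barrier in free energy (harmonic, 1 atm) above the separated molecules at ωB97M-V/def2-TZVP//B3LYP-D3(BJ)/def2-SVP in the gas phase that comes to 24.1 kcal/mol. Changing the treatment of the low modes gives a barrier in free energy (low modes after Grimme, 1 atm) above the separated molecules at ωB97M-V/def2-TZVP//B3LYP-D3(BJ)/def2-SVP in the gas phase that comes to 24.2 kcal/mol.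

The standard state of a free energy for a dissolved species is the reference concentration at which that species is counted, conventionally a molar one. Moving to that state gives a barrier in free energy (harmonic, 1 M) above the separated molecules at ωB97M-V/def2-TZVP//B3LYP-D3(BJ)/def2-SVP in the gas phase that comes to 22.2 kcal/mol. With the low modes after Grimme, the figure is a barrier in free energy (low modes after Grimme, 1 M) above the separated molecules at ωB97M-V/def2-TZVP//B3LYP-D3(BJ)/def2-SVP in the gas phase that comes to 22.3 kcal/mol.

Every count so far starts at the separated molecules. The other starting point is the complex of the two partners, the minimum at the reactant end of the path. From that minimum the calculation finds a barrier in electronic energy above the complex of the two partners at ωB97M-V/def2-TZVP//B3LYP-D3(BJ)/def2-SVP in the gas phase that comes to 17.5 kcal/mol. The same zero carries a barrier in free energy (harmonic, 1 atm) above the complex of the two partners at ωB97M-V/def2-TZVP//B3LYP-D3(BJ)/def2-SVP in the gas phase that comes to 20.5 kcal/mol.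

One further comparison sets the two zeros side by side on the geometry method. Counted from the complex of the two partners the barrier in electronic energy at B3LYP-D3(BJ)/def2-SVP in the gas phase is 11.6 kcal/mol higher than counted from the separated molecules. The depth of the complex is no sharp number here: in a double-zeta basis close partners borrow each other's basis functions, and that lowers both the complex and the transition state by a few kcal/mol against the separated molecules.

Now, where the step leads. The step ends with a reaction energy of -53.0 kcal/mol in electronic energy between the separate, relaxed molecules of the two sides at ωB97M-V/def2-TZVP//B3LYP-D3(BJ)/def2-SVP in the gas phase. The blind forecast of -28.0 kcal/mol for the reaction energy in electronic energy between the separate, relaxed molecules of the two sides at ωB97M-V/def2-TZVP//B3LYP-D3(BJ)/def2-SVP in the gas phase came out 25.0 kcal/mol too high. The path carries a reaction energy of -38.6 kcal/mol in electronic energy between the minima at the two ends of the path at ωB97M-V/def2-TZVP//B3LYP-D3(BJ)/def2-SVP in the gas phase. The geometry method reports a reaction energy of -32.5 kcal/mol in electronic energy between the minima at the two ends of the path at B3LYP-D3(BJ)/def2-SVP in the gas phase.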